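Made and broken in `N=[C:2]=[CH2:4].C#C[C:5](=O)[CH3:3]>>[H]/N=[C:2](/[CH2:4][C:5](=O)C#C)[CH3:3]`: C4-C5 and C3-C2 form, C3-C5 breaks, and C4-C2 drops to a single bond. The steps classed with this one are steps that start from two molecules, taken from a public data set and computed anew; they share one pattern of bonds with it: two carbon-carbon bonds form, a carbon-carbon bond breaks and a carbon-carbon double bond becomes a single bond. Of a structure only the changing bonds, and which of them have an atom in common, decide on membership; 10 non-hydrogen atoms is the largest member's size.

One molecule, `[CH2:4]=[C:2]=N`, is a ketenimine, a three-atom chain of nitrogen, C2 and C4 joined by two double bonds. The nitrogen carries one hydrogen, C2 carries nothing beyond its two double bonds, and C4 is a terminal methylene with two hydrogens. The other molecule, `C#C[C:5]([CH3:3])=O`, is a ketone. Its carbonyl carbon C5 bears the oxygen, an ethynyl group and the methyl carbon C3, whose one heavy neighbour is C5. The two molecules meet through C4 and C2 on one side and through C5 and C3 on the other. At the saddle point the reacting atoms C2, C3, C5 and C4 form a ring of four atoms. In the product, `[H]/N=[C:2](\[CH3:3])[CH2:4][C:5](=O)C#C`, C2 is an imine carbon bearing the methyl group C3 and the methylene C4. C4 now links C2 to the carbonyl carbon C5, which bears C4 where it bore C3.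

The two barriers are taken from the separated molecules; one level serves throughout, B3LYP-D3(BJ)/def2-SVP in the gas phase, for geometries and harmonic frequencies too; in this class two molecules meet at the saddle point. The zero-point energy is the vibrational energy left at absolute zero; the saddle point's share less the starting point's is added to the electronic barrier. In electronic energy the barrier is 61.0 kcal/mol, with zero-point energy 61.3 kcal/mol: this step's correction comes to +0.3 kcal/mol. The class is counted over 186 steps: their median correction is +0.9 kcal/mol, and four in five of them fall between +0.1 kcal/mol and +1.5 kcal/mol; the step told here lies inside that range. For a further step of the class: its electronic barrier plus 0.9 kcal/mol, margin 0.8 kcal/mol: enough in at least four of five counted steps. On this step the rule predicts 61.9 kcal/mol, the calculation finds 61.3 kcal/mol, 0.6 kcal/mol away, inside the margin.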